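The question is which bonds are made and broken in `CC(C)/[CH:7]=[S+:5]/[O-:6].C[C:9](C)=[CH:4]C(F)(F)F>>CC(C)[C@@H:7]1[S:5][O:6][C:9](C)(C)[C@@H:4]1C(F)(F)F`, and what barrier this step has in the calculation.

Two bonds have to be made, C7-C4 and O6-C9, and none has to be broken outright: every pair of atoms bonded in the reactants stays bonded in the product. As drawn, from left to right, this step is a 1,3-dipolar cycloaddition of a sulfine (a thiocarbonyl oxide) to an alkene.

The sulfine `CC(C)/[CH:7]=[S+:5]/[O-:6]` is an open chain of three atoms: C7, S5 and O6. C7 carries one hydrogen and an isopropyl group and is doubly bonded to S5. S5 bears a formal positive charge and is singly bonded to O6, which bears a formal negative charge. The two ends of this chain are C7 and O6. The alkene `C[C:9](C)=[CH:4]C(F)(F)F` contributes C4 and C9, joined by a double bond. C4 carries one hydrogen and the trifluoromethyl group, while C9 carries two methyl groups and no hydrogen. The labels pair the ends: C7 meets C4, and O6 meets C9. C7-S5 drops to a single bond, and C4-C9 drops to a single bond. At the saddle point the reacting atoms form a ring of five atoms, and the transition state is endo.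

The product `CC(C)[C@@H:7]1[S:5][O:6][C:9](C)(C)[C@@H:4]1C(F)(F)F` is a neutral ring of five atoms, with both formal charges gone. C7 now bears the isopropyl group and one hydrogen, C4 the trifluoromethyl group and one hydrogen, and C9 its two methyl groups and O6. The drawing fixes the configuration at C7 and at C4.

Gas phase, electronic energies, barriers from the separated molecules; the geometries come from B3LYP-D3(BJ)/def2-SVP. This step's barrier reads 18.0 kcal/mol at M06-2X/def2-TZVP and 17.7 kcal/mol at ωB97M-V/def2-TZVP, a move by -0.3 kcal/mol. The class's own record, 423 steps computed alike: a median move of +0.3 kcal/mol, eight of ten from -0.3 kcal/mol to +0.8 kcal/mol: this step lies at the lower edge of that span. A small median move, +0.3 kcal/mol: on a next step of this class computed alike allow for 0.6 kcal/mol around the barrier at M06-2X/def2-TZVP with the median added: so near the sum came to the barrier at ωB97M-V/def2-TZVP in eight of ten or more of these steps. For this step too the sum came within the allowance: 18.3 kcal/mol, 0.6 kcal/mol from its barrier at ωB97M-V/def2-TZVP.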